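The bonds to be made and broken are named by the atom labels of the reaction `C[C@:6]1(C2CCC2)[CH2:2][O:8][C:4]1=O>>C[C:6](C1CCC1)=[C:4]=O.[CH2:2]=[O:8]`. The step drawn here, read from left to right, is a [2+2] cycloreversion of a beta-lactone to a ketene and a carbonyl compound. The reactant is a four-membered ring of C6, C2, O8 and C4. C4 is the carbonyl carbon of this ring: it carries an exocyclic oxygen by a double bond and is joined by single bonds to the ring oxygen O8 and to C6. C6 carries a methyl group and a cyclobutyl group, and the drawing gives it a defined configuration. C2 is a methylene carbon between C6 and O8. The product side holds two separate molecules. In the ketene, C4 stands between two double bonds, one to its oxygen and one to C6, and the methyl and cyclobutyl groups are attached to C6. C6 is drawn there with no configuration. The second molecule is formaldehyde, built from C2 with its two hydrogens and O8. The C6-C2 bond breaks, and the O8-C4 bond breaks. C6-C4 rises to a double bond, and C2-O8 rises to a double bond. Each of these double bonds stands where the ring has a single bond between the same two atoms. One set of geometries, optimised at B3LYP-D3(BJ)/def2-SVP, serves both levels; all energies are electronic energies in the gas phase; a reaction energy is the difference between the separate, relaxed molecules of the two sides. This step's reaction energy reads 39.7 kcal/mol at M06-2X/def2-TZVP and 41.3 kcal/mol at ωB97M-V/def2-TZVP; the shift is +1.6 kcal/mol. Over 167 counted steps of this class, the median shift is +1.6 kcal/mol, with eight of ten between +1.0 kcal/mol and +2.1 kcal/mol; this step, one of those counted, lies inside that span. For a further step in this class, the estimate of the reaction energy at ωB97M-V/def2-TZVP is the value at M06-2X/def2-TZVP plus 1.6 kcal/mol, give or take 0.6 kcal/mol (how far the span above reaches from its median); what the margin covers is the shift's spread among the counted steps, not the error of either level. Worked on this step, 39.7 kcal/mol plus 1.6 kcal/mol makes 41.3 kcal/mol: the value at ωB97M-V/def2-TZVP, to the tenth.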